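Let us look at what sits around the reacting carbons in `O=c1o[cH:2][c:6](C(F)(F)F)[cH:8][cH:1]1.C1CC1[C:9]#[CH:3]>>O=C1O[C@@H:2]2[C:6](C(F)(F)F)=[CH:8][C@H:1]1[CH:3]=[C:9]2C1CC1`. In the six-membered ring, C2 bears a hydrogen and sits on the ring oxygen. C1 also bears a hydrogen and sits next to the carbonyl carbon. The trifluoromethyl group stands on C6, right beside C2, and C8 lies between C6 and C1. In the alkyne, C3 is the terminal carbon with its hydrogen, and C9 carries the cyclopropyl group. Two bonds form, C1-C3 and C2-C9, and the product we draw is a bicyclic lactone.

As drawn, from left to right, this step is a Diels-Alder reaction of a 2-pyrone with an alkyne.

The forecaster reasoned that both new bonds would appear through one transition state. It reasoned that no intermediate would stand on the way and that the path would run in one stage. The forecaster thought the lactone carbonyl and the trifluoromethyl group would pull density from the ring. The forecaster expected the cyclopropyl group to polarize the triple bond and make C3 the more nucleophilic end. It argued that C3 would reach for C1 while C9 would have to pass the cyclopropyl group on its way to C2. The forecaster concluded that C1-C3 would change before C2-C9. The forecaster reasoned that an alkyne would be a sluggish partner; it reasoned too that the stabilization of the pyrone ring would have to be broken. The forecaster judged the barrier from these two costs. The forecaster pictured a central transition state, with both forming bonds still long but clearly developing.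

We fix our terms for the walk along the path: energies are given in electronic energy at B3LYP-D3(BJ)/def2-SVP in the gas phase, unless something else is named, and a barrier is counted from the complex of the two partners. The charges are IAO charges and the bond orders are of Wiberg's kind, in the IAO basis.

Take the pairs C1 and C3, C2 and C9. 4% into the stretch of the path in which the bonds change, the electronic energy at B3LYP-D3(BJ)/def2-SVP in the gas phase stands at 15.2 kcal/mol above the complex of the two partners; C1-C3 is 2.59 Å long (bond order 0.06), C2-C9 is 2.61 Å long (0.06).

How many stages does the path run through? The blind forecast that the path would run in one stage holds: the path has a single stage.

Where does the transition state lie? The transition state lies at 41% of the stretch of the path in which the bonds change. For the position of that saddle point, the blind forecast that the transition state would be central does not hold: the two forming bonds have made 34% of their change in bond order at the transition state, on average: by that measure (under 40% early, over 60% late) it is early; where it lies on the way, in per cent of the stretch, is another measure.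

Do C1-C3 and C2-C9 change together or one after the other? C1-C3 reaches half of its change at 52% of the stretch of the path in which the bonds change, and C2-C9 reaches half of its change at 52% of that stretch. At the transition state, C1-C3 and C2-C9 are about equally far along. Turning to the sequence: the blind forecast that C1-C3 would change before C2-C9 along the path stays open: the calculation does not settle it.

How high is the climb from the complex? The calculation gives a 28.3 kcal/mol barrier in electronic energy above the complex of the two partners at ωB97M-V/def2-TZVP//B3LYP-D3(BJ)/def2-SVP in the gas phase. Beside it stands a 25.9 kcal/mol barrier in electronic energy above the complex of the two partners at B3LYP-D3(BJ)/def2-SVP in the gas phase. The blind forecast of 25.0 kcal/mol for the barrier in electronic energy above the complex of the two partners at B3LYP-D3(BJ)/def2-SVP in the gas phase came out 0.9 kcal/mol too low, which counts as a hit.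

We return to the pairs C1 and C3, C2 and C9 once more. 73% into the stretch of the path in which the bonds change, the electronic energy at B3LYP-D3(BJ)/def2-SVP in the gas phase stands at 7.0 kcal/mol above the complex of the two partners; C1-C3 is 1.92 Å long (bond order 0.75), C2-C9 is 1.84 Å long (0.76). At 73% of that stretch the path is not yet at its end: the energy there lies 37.3 kcal/mol above the minimum at the product end of the path. The step has a reaction energy of -30.3 kcal/mol in electronic energy between the minima at the two ends of the path at B3LYP-D3(BJ)/def2-SVP in the gas phase.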